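Notes to self on the ethylene-expelling exchange, `[H]/N=[CH:2]\[CH:8]=C.CC(N)[OH:5]>>[H]/N=[CH:2]\[O:5]C(C)N.C=[CH2:8]`. What the forecaster could see: the two drawn reactants, the two drawn products, the list of bonds that change, and the method it was asked about. What it could not see: any energy, any length, any bond order from the calculation.

Structures as drawn. Partner A is `CC(N)[OH:5]`, which bears H5 and O5, and partner B is `[H]/N=[CH:2]\[CH:8]=C`, which bears C2 and C8. The hydroxyl oxygen O5 carries H5. C2 is the imine carbon, and C8 is the vinyl carbon attached to it. On the product side O5 sits on C2, giving `[H]/N=[CH:2]\[O:5]C(C)N`, and the former H5 sits on C8, giving `C=[CH2:8]`. Two bonds form, H5-C8 and O5-C2. Two bonds break, O5-H5 and C2-C8. The four reacting atoms make a ring of four atoms at the transition state.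

Now the forecaster's line of thought, kept short. The forecaster reasoned that a ring this small would give poor orbital overlap while a hydrogen is moved and two sigma bonds are rearranged. It reasoned that conjugation would offer scant help. The forecaster thought the imine nitrogen could steady positive character at C2, and it thought the vinyl group could carry some carbanion or radical character at C8. That relief was expected to ease the cost only somewhat, so the barrier was expected to be costly all the same. On geometry, the forecaster argued that cleavage of the carbon-carbon bond should trail the hydrogen transfer, so that this bond would be stretched but still uncut at the saddle point. The hydrogen was expected to sit about midway between O5 and C8, with the oxygen-hydrogen bond elongated accordingly. The forecaster judged that forming and breaking bonds would each be roughly midway, so it guessed a central transition state.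

On to the calculation, geometry before energies. The optimised reactant complex has O5-H5 at 0.97 Å at the reactant end of the path, and the saddle point has O5-H5 at 1.26 Å at the transition state. For that bond, the forecast of 1.25 Å for O5-H5 is 0.01 Å shorter than the calculated value and counts as a hit. The carbon-carbon bond starts with C2-C8 at 1.47 Å at the reactant end of the path and reaches C2-C8 at 1.88 Å at the transition state. The forecast of 2.05 Å for C2-C8 is 0.17 Å longer than the calculated value. The two new bonds show H5-C8 at 1.34 Å and O5-C2 at 1.75 Å. The saddle point is a proper one, with a single imaginary frequency of 1624i cm-1. What moves in that mode: of the stretching of the four forming and breaking bonds in the imaginary mode, H5-C8 makes up 52%, and of the stretching of the four forming and breaking bonds in the imaginary mode, O5-H5 makes up 47%.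

A convention to fix before going on: the bond orders are of Wiberg's kind, in the IAO basis and the charges are IAO charges, at B3LYP-D3(BJ)/def2-SVP. Bond by bond, O5-H5 stands at 57% of its change in bond order at the transition state and C2-C8 stands at 53% of its change in bond order. For the forming pair, H5-C8 stands at 44% of its change in bond order and O5-C2 stands at 49% of its change in bond order. Averaged, the four forming and breaking bonds have made 51% of their change in bond order on average. As to where the saddle point lies on the path, the blind forecast that the transition state would be central holds: this is a central transition state. Worth noting too that along the path the bonds change in one stage.

Charges, each atom against its own starting value. C8 is found as C8 with a charge of -0.16 e at the reactant end of the path and then C8 with a charge of -0.31 e at the transition state. C2 is found as C2 with a charge of 0.04 e at the reactant end of the path and then C2 with a charge of 0.19 e at the transition state. Between the molecules, partner A has given up 0.06 e of charge at the transition state.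

Energies now, and the convention for them: what follows is electronic energy at ωB97M-V/def2-TZVP on geometries from B3LYP-D3(BJ)/def2-SVP in the gas phase wherever nothing else is named, with each barrier counted from the complex of the two partners. Next I want the cost split up by partner. The 33.3 kcal/mol of electronic energy to distort partner A, the 51.6 kcal/mol of electronic energy to distort partner B and the electronic interaction energy of -12.2 kcal/mol between them add up to the barrier of 72.7 kcal/mol in electronic energy above the separated molecules at B3LYP-D3(BJ)/def2-SVP in the gas phase. Comparing the two shares, the electronic distortion energy of partner B at B3LYP-D3(BJ)/def2-SVP in the gas phase, 51.6 kcal/mol, is larger than that of partner A, 33.3 kcal/mol. The two ends of the path are linked by a reaction energy of 2.1 kcal/mol in electronic energy between the minima at the two ends of the path at ωB97M-V/def2-TZVP//B3LYP-D3(BJ)/def2-SVP in the gas phase. Finally the height of the saddle point itself, where the calculation finds an 86.9 kcal/mol barrier in electronic energy above the complex of the two partners at ωB97M-V/def2-TZVP//B3LYP-D3(BJ)/def2-SVP in the gas phase. On this number, the blind forecast of 50.0 kcal/mol for the barrier in electronic energy above the complex of the two partners at ωB97M-V/def2-TZVP//B3LYP-D3(BJ)/def2-SVP in the gas phase lies 36.9 kcal/mol under the calculated value.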